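The ring to read is the five-membered one of `C=[C:6]1O[NH:5][CH2:1][NH:2]1`, which runs from C6 through an oxygen to N5, on to C1 and N2, and back to C6. The step as drawn is `C=[C:6]1O[NH:5][CH2:1][NH:2]1>>[NH:2]=[CH2:1].C=[C:6]1O[NH:5]1`. The steps classed with this one are steps that start from one molecule, taken from a public data set and computed anew; they share one pattern of bonds with it: a carbon-nitrogen bond forms, two carbon-nitrogen bonds break and a carbon-nitrogen single bond becomes a double bond. For the class it counts which bonds change and which of them share an atom, nothing else in the molecule; no member has more than 10 non-hydrogen atoms. In the reactant, C1 is a methylene carbon between the two ring nitrogens. N2 is bonded to C1 and C6 and bears one hydrogen. N5 is bonded to C1 and the ring oxygen and also bears one hydrogen. C6 has no hydrogen: it holds the ring oxygen, N2 and a double bond to a terminal methylene group. At the saddle point, C1, N2, C6 and N5 form a ring of four atoms. In this step N2-C6 breaks, C1-N5 breaks, and the new bond N5-C6 forms. C1-N2 rises to a double bond. One molecule gives two. In the imine `[NH:2]=[CH2:1]`, C1 bears two hydrogens and N2 bears one. New in `C=[C:6]1O[NH:5]1` is a three-membered ring of C6, N5 and the oxygen, where N5 bears one hydrogen and C6 bears the terminal methylene group. The two barriers are taken from the minimum at the reactant end of the path; one level serves throughout, B3LYP-D3(BJ)/def2-SVP in the gas phase, for geometries and harmonic frequencies too; in this class one molecule passes through the saddle point. To the electronic barrier is added the change in zero-point energy, the energy that a molecule's vibrations keep even at absolute zero. A correction of -4.2 kcal/mol leads from this step's barrier of 95.7 kcal/mol in electronic energy to 91.5 kcal/mol with zero-point energy. Among 156 steps of this class the correction runs from -3.6 kcal/mol to -1.6 kcal/mol in four cases of five, with -2.5 kcal/mol as its median; the step told here lies under that range. For a further step of the class: its electronic barrier less 2.5 kcal/mol, margin 1.1 kcal/mol: enough in at least four of five counted steps. Here: 95.7 kcal/mol less 2.5 kcal/mol leaves 93.2 kcal/mol, against 91.5 kcal/mol computed: 1.7 kcal/mol apart, outside the margin.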